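In `[H]/N=[CH:5]\[CH3:2].C[C:7](C)=[CH:6]N>>N=[C:5]=[CH2:2].C[CH:7](C)[CH2:6]N`, the bonds to be made are C7-H5 and C6-H2, and the bonds to be broken are C5-H5 and C2-H2. What is called its class here: steps of two public data sets, computed anew, whose bonds form, break and change in order between the same elements and in the same pattern as this one's.

One reactant, `[H]/N=[CH:5]\[CH3:2]`, is ethanimine. Its C5 is the imine carbon, double-bonded to a nitrogen that bears one hydrogen of its own; C5 also bears H5 and is joined to the methyl carbon C2, and H2 is one of the three hydrogens on C2. The other reactant, `C[C:7](C)=[CH:6]N`, is an enamine. Its double bond joins C6 and C7. C6 bears an amino group and one hydrogen, and C7 bears two methyl groups and carries no hydrogen at all.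

Both hydrogens that change partners come from the imine and both end on the double-bond carbons of the enamine: H5 passes from C5 to C7, and H2 passes from C2 to C6. The nitrogen of the imine and the amino group take part in none of the bonds that change, and no atom in the four molecules carries a formal charge. C2-C5 rises to a double bond, and C7-C6 drops to a single bond, all in the same step. At the saddle point the reacting atoms form a ring of six atoms: C5, H5, C7, C6, H2 and C2. The products are ketenimine, `N=[C:5]=[CH2:2]`, in which C5 stands between two double bonds, one to C2 and one to the nitrogen, and isobutylamine, `C[CH:7](C)[CH2:6]N`, in which C7 now bears the former H5 and C6 now bears the former H2.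

Gas phase, electronic energies, barriers from the separated molecules; the geometries come from B3LYP-D3(BJ)/def2-SVP. At M06-2X/def2-TZVP this step's barrier is 68.7 kcal/mol, at ωB97M-V/def2-TZVP 68.9 kcal/mol: a move by +0.2 kcal/mol. Among the 71 steps of its class computed alike the median move is +0.4 kcal/mol; between -0.2 kcal/mol and +1.1 kcal/mol lie eight of ten: this step lies inside that span. The class's median move, +0.4 kcal/mol, is small: what counts on a next step of this class computed alike is the allowance: the barrier at M06-2X/def2-TZVP with the median added came within 0.7 kcal/mol of the barrier at ωB97M-V/def2-TZVP in eight of ten or more of these steps. On this step itself 68.7 kcal/mol with the median added gives 69.1 kcal/mol, 0.2 kcal/mol from the 68.9 kcal/mol at ωB97M-V/def2-TZVP: within that allowance; without the median added the miss is 0.2 kcal/mol; this step is itself among the 71 steps counted.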